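A methyl group stands on the sulfur end of the reacting chain and a pentafluorophenyl ring on its alkyne end, with oxygen, a methylene group and the two alkyne carbons between them, as drawn in `C[S:2][O:4][CH2:8][C:5]#[C:9]c1c(F)c(F)c(F)c(F)c1F>>C[S@@:2](=[O:4])[C:9](c1c(F)c(F)c(F)c(F)c1F)=[C:5]=[CH2:8]`. As drawn, from left to right, this step is a [2,3]-sigmatropic rearrangement of a propargylic sulfenate to an allenyl sulfoxide.

In the reactant, S2 is divalent: it carries the methyl group and a single bond to O4. O4 links S2 to C8, the methylene carbon, which bears two hydrogens and is joined by a single bond to C5. C5 and C9 are the two carbons of the triple bond. C5 has C8 as its other partner, and C9 carries the aryl ring, whose five remaining ring carbons each bear fluorine. The product is a sulfoxide whose sulfur is attached to an allene. Its S2 carries the methyl group, O4 and C9, and is drawn with a defined configuration, which the sulfur of the reactant does not have. In its allene, C5 stands in the middle, double-bonded to C9 and to C8, and C8 is a terminal methylene end. C9 bears the sulfur and the aryl ring. The new bond on the product side is C9-S2; the bond that is gone is C8-O4. C5-C8 rises to a double bond. O4-S2 is drawn double in the product. C9-C5, drawn triple in the reactant, is drawn double there. At the transition state the reacting atoms form a ring of five atoms: S2, O4, C8, C5 and C9.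

Reaction energies are differences between the reactant and the product, each at its lowest located minimum; both levels are run on one set of geometries, from B3LYP-D3(BJ)/def2-SVP; all energies are electronic energies in the gas phase. This step's reaction energy reads 8.2 kcal/mol at B3LYP-D3(BJ)/def2-SVP and -0.9 kcal/mol at ωB97M-V/def2-TZVP: a shift of -9.1 kcal/mol; the reaction energy's sign turns between the two levels. In this class, with 89 steps counted, the shift has its median at -7.8 kcal/mol; -9.2 kcal/mol to -6.7 kcal/mol holds eight of ten; this step, one of those counted, lies inside that span. Given a further step of the class, the reaction energy at ωB97M-V/def2-TZVP is estimated as the one at B3LYP-D3(BJ)/def2-SVP less 7.8 kcal/mol, usually to within 1.4 kcal/mol, as far as that span reaches from the median; such a margin covers the move from one level to the other and says nothing of the error left at the second. This step by the rule: 8.2 kcal/mol less 7.8 kcal/mol comes to 0.4 kcal/mol; at ωB97M-V/def2-TZVP the calculation gives -0.9 kcal/mol, a gap of 1.3 kcal/mol, inside the margin.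

How often such an estimate holds was counted on some computed cases of the class; for further cases it may hold less often.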